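`N#C[C:4]1=[CH:5][CH:8]=[CH:1]C1.FC(F)(F)[CH:9]=[O:6]`

We change one group and nothing else: the carbon C9 of the aldehyde carries a trifluoromethyl group in `O=CC(F)(F)F` and a methyl group in `CC=O`. The partner is the same cyano-substituted cyclopentadiene in both, `N#CC1=CC=CC1`. Let us write the trifluoromethyl case out in full on the board: `N#C[C:4]1=[CH:5][CH:8]=[CH:1]C1.FC(F)(F)[CH:9]=[O:6]>>N#C[C@:4]12C[C@H:1]([CH:8]=[CH:5]1)[C@H:9](C(F)(F)F)[O:6]2`.

Where does the varied group sit? It sits directly on C9, an atom that takes on a new bond, and C9 is joined to O6, which takes on the other one. C1-C9 forms and C4-O6 forms, and the reacting atoms close a ring of six at an endo transition state in each member. C4 is the ring carbon that bears the cyano group.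

What is open, then? How high is each barrier? Which of the two new bonds has come further at each transition state, and does the swap on C9 show up at C1-C9, at C4-O6, or at both? Where does each step end?

We need a convention for the energies: unless something else is named, an energy here is an electronic energy at ωB97M-V/def2-TZVP on geometries from B3LYP-D3(BJ)/def2-SVP in the gas phase, and a barrier is counted from the separated molecules. For the two barriers the calculation finds that going from the methyl member to the trifluoromethyl member lowers the barrier in electronic energy above the separated molecules at ωB97M-V/def2-TZVP//B3LYP-D3(BJ)/def2-SVP in the gas phase by 9.6 kcal/mol, from 25.2 kcal/mol to 15.6 kcal/mol.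

Now the transition states, one bond at a time. A word on the yardstick: the bond orders are of Wiberg's kind, in the IAO basis, at B3LYP-D3(BJ)/def2-SVP. The group stands on C9. The bond we ask about at once is C1-C9. Here the two members are about the same in the C1-C9 distance and the share of its change in bond order that C1-C9 has made, all at the transition state.

That leaves the bond at the oxygen end. In the optimised structures C4-O6 at the transition state of the trifluoromethyl member, 2.15 Å, is longer than that bond at the transition state of the methyl member, 2.06 Å. Counted as progress, the share of its change in bond order that C4-O6 has made at the transition state of the trifluoromethyl member, 31%, is smaller than that at the transition state of the methyl member, 37%.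

How do the two new bonds stand against each other inside each member? For the methyl case, C1-C9 is further along than C4-O6 at the transition state of the methyl member. For the other, at the transition state of the trifluoromethyl member, C4-O6 is less advanced than C1-C9. As for the place along the path, the transition state is central in both members.

Where does the step end? On the product side, the reaction energy in electronic energy between the separate, relaxed molecules of the two sides at ωB97M-V/def2-TZVP//B3LYP-D3(BJ)/def2-SVP in the gas phase for the trifluoromethyl member, -13.3 kcal/mol, is lower than that for the methyl member, -6.0 kcal/mol.

We can also look at the energies that belong to the geometries themselves, where the barrier in electronic energy above the separated molecules at B3LYP-D3(BJ)/def2-SVP in the gas phase for the trifluoromethyl member, 11.6 kcal/mol, is lower than that for the methyl member, 22.3 kcal/mol.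

And the C4-O6 distance at the transition state, set beside the barrier?

In this pair the lower barrier in electronic energy above the separated molecules at ωB97M-V/def2-TZVP//B3LYP-D3(BJ)/def2-SVP in the gas phase goes with the longer C4-O6 distance at the transition state.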